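An aldehyde group, a hydroxyl group and an amino group sit at the reacting atoms of this step, drawn as `O=[CH:1][CH:4](O)[CH2:3][NH2:7]>>O[CH:4]=[CH2:3].O=[CH:1][NH2:7]`. The bonds that change in this step: a carbon-nitrogen bond forms, a carbon-carbon bond breaks, a carbon-nitrogen bond breaks and a carbon-carbon single bond becomes a double bond; the members of its class, steps that start from one molecule, drawn from two public data sets and recomputed here, share this pattern. For the class it counts which bonds change and which of them share an atom, nothing else in the molecule; no member has more than 10 non-hydrogen atoms.

What is the reactant? It is an open chain of three carbons with an amino group at one end. C1 is the aldehyde carbon: it bears a doubly bonded oxygen and one hydrogen. C4, the middle carbon, bears the hydroxyl group and one hydrogen and is joined to C1 and C3. C3 is a methylene carbon and holds the nitrogen N7, which bears two hydrogens.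

Which atoms does the step connect? N7 and C1 stand at the two ends of the chain, with C3 and C4 between them. N7-C1 forms, C4-C1 breaks and C3-N7 breaks. At the saddle point, C1, C4, C3 and N7 form a ring of four atoms.

What comes out? The step ends in two molecules. In formamide, `[NH2:7][CH:1]=O`, C1 bears N7 as its new neighbour beside the doubly bonded oxygen. In vinyl alcohol, `[CH2:3]=[CH:4]O`, C4-C3 rises to a double bond, with the hydroxyl group on C4 and C3 a methylene end.

Electronic energies in the gas phase, barriers from the minimum at the reactant end of the path; both levels on geometries from B3LYP-D3(BJ)/def2-SVP.

This step's barrier reads 58.6 kcal/mol at B3LYP/def2-SVP and 58.3 kcal/mol at B3LYP-D3(BJ)/def2-SVP, a move by -0.3 kcal/mol. Its class, 419 steps computed alike, has a median of -0.5 kcal/mol for that change, with eight of ten from -1.5 kcal/mol to +0.1 kcal/mol: this step lies inside that span. In the median the class hardly moves, by -0.5 kcal/mol: what matters is the allowance; the barrier at B3LYP-D3(BJ)/def2-SVP of a next step computed alike is estimated by its barrier at B3LYP/def2-SVP with the class's median added, give or take 1.0 kcal/mol: it held in eight of ten or more of these steps. This step's own barriers, 58.6 kcal/mol at B3LYP/def2-SVP and 58.3 kcal/mol at B3LYP-D3(BJ)/def2-SVP, differ by 0.3 kcal/mol; the sum with the median, 58.1 kcal/mol, is 0.2 kcal/mol off, within the allowance. This step belongs to the 419 steps counted.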